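`[H]/N=[C:1](/N)[CH2:9][O:6][NH2:7]`

The atoms at which this fragmentation takes place close a ring of five at the transition state: C1, C9, O6, N7 and H7. In the reactant `[H]/N=[C:1](/N)[CH2:9][O:6][NH2:7]` four of the five links of that ring are ordinary bonds as drawn. C1, the amidine carbon, carries the methylene C9; C9 is bonded to O6, O6 to N7, and N7 holds H7. The fifth link, between H7 and C1, is absent in the reactant. The products are `[H]/[N:7]=[O+:6]/[CH2-:9]` and `[H]/N=[CH:1]/N`, and reading the two sides against each other gives the list of changes. C1-H7 forms. C9-C1 breaks, which separates the two fragments. N7-H7 breaks, so the hydrogen is handed round the ring from nitrogen to carbon. The atoms C9, O6 and N7 stay joined and leave as one product, drawn with a positive formal charge on O6 and a negative one on C9.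

What the drawings leave open can be put as four questions. Where in the course of the bond changes does the transition state lie? Do the carbon-carbon cleavage and the hydrogen transfer stand at the same point there, or has one gone further? Does the path hold one stage or several? And how high is the barrier?

Two conventions are needed to follow the path. For the energies, barriers are counted from the minimum at the reactant end of the path; unless something else is named they are given in electronic energy, in the gas phase, at B3LYP-D3(BJ)/def2-SVP. For the bonds, by bond order is meant the Wiberg bond order in the IAO basis, by charge the IAO charge.

The place to look on the reactant side of the path is the distance from H7 to C1, set against the two bonds that are to be given up: at 25% of the stretch of the path in which the bonds change the electronic energy at B3LYP-D3(BJ)/def2-SVP in the gas phase is 47.6 kcal/mol above the minimum at the reactant end of the path, with C1-H7 at 1.82 Å (bond order 0.09), C9-C1 at 2.02 Å (0.70), N7-H7 at 1.04 Å (0.83).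

The next matter is the position of the saddle point, and the computed path shows that the transition state lies at 46% of the stretch of the path in which the bonds change. On the progress of the bonds, judged by how far the bond changes have come, the transition state is late. As to the carbon-carbon bond and the new bond to hydrogen, at the transition state, C9-C1 and C1-H7 are about equally far along. For the two bonds that are given up, C9-C1 and N7-H7 are about equally far along at the transition state. On the question of stages, the path runs in one stage.

The height of the saddle point comes out as a 71.0 kcal/mol barrier in electronic energy above the minimum at the reactant end of the path at B3LYP-D3(BJ)/def2-SVP in the gas phase. A single-point energy on the same geometry gives a 78.7 kcal/mol barrier in electronic energy above the minimum at the reactant end of the path at ωB97M-V/def2-TZVP//B3LYP-D3(BJ)/def2-SVP in the gas phase.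

Beyond the saddle point, what remains to be looked at is the separation of C9 from C1 and the distance of H7 from N7: at 75% of the stretch of the path in which the bonds change the electronic energy at B3LYP-D3(BJ)/def2-SVP in the gas phase is 62.9 kcal/mol above the minimum at the reactant end of the path, with C1-H7 at 1.12 Å (bond order 0.82), C9-C1 at 2.49 Å (0.09), N7-H7 at 1.81 Å (0.11).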